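Notes on this silicon step, for my own later use. At the reactant end every bond is still as drawn, in two separate molecules. One partner is `CO[Si:6]OC`: Si6 carries two methoxy groups and has no other neighbour. The other partner is `COc1ccc([SiH3:8])cc1`: Si8 carries a benzene ring, with a methoxy group para to the silicon, and three hydrogens, H8 being one of those three.

The step as drawn: `CO[Si:6]OC.COc1ccc([SiH3:8])cc1>>COc1ccc([SiH2:8][SiH:6](OC)OC)cc1`

As drawn, from left to right, this step is an insertion of a silylene into the Si-H bond of a hydrosilane.

Now read the two sides against each other. On the right, Si6 has four neighbours: both methoxy groups, Si8 and the former H8. Si8 has four neighbours on both sides, with one exchanged: H8 goes out and Si6 comes in. The list of changes is therefore short. Si6-Si8 forms, Si6-H8 forms, and Si8-H8 breaks. The ring, its methoxy group, the two methoxy groups on Si6 and the two other hydrogens on Si8 stay as they are.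

Conventions for these notes. The level is B3LYP-D3(BJ)/def2-SVP in the gas phase, the energies are given in electronic energy and a barrier is counted from the complex of the two partners, unless something else is named. By bond order is meant the Wiberg bond order in the IAO basis, by charge the IAO charge. The path runs in one stage.

Which distances and bond orders do Si6-Si8, Si6-H8 and Si8-H8 show on the climb? 51% of the way along the stretch of the path in which the bonds change, the electronic energy at B3LYP-D3(BJ)/def2-SVP in the gas phase lies 29.9 kcal/mol above the complex of the two partners; Si6-Si8 measures 2.54 Å (bond order 0.40), Si6-H8 measures 2.00 Å (0.28), Si8-H8 measures 1.56 Å (0.64).

Where does the transition state lie? The transition state lies at 64% of the stretch of the path in which the bonds change.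

How high does the path go at that transition state? The calculation finds a barrier that comes to 34.0 kcal/mol above the complex of the two partners, in electronic energy at B3LYP-D3(BJ)/def2-SVP in the gas phase. Right beside it stands a barrier that comes to 30.1 kcal/mol above the complex of the two partners, in electronic energy at ωB97M-V/def2-TZVP//B3LYP-D3(BJ)/def2-SVP in the gas phase.

How much of the change in bond order is done at that transition state? The three forming and breaking bonds have made 60% of their change in bond order at the transition state, on average: by that measure (under 40% early, over 60% late) it is central; where it lies on the way, in per cent of the stretch, is another measure.

Next, the hydrogen. What is left of Si8-H8 further along, and what has Si6-H8 become? 98% of the way along the stretch of the path in which the bonds change, the electronic energy at B3LYP-D3(BJ)/def2-SVP in the gas phase lies 11.9 kcal/mol above the complex of the two partners; Si6-Si8 measures 2.31 Å (bond order 0.93), Si6-H8 measures 1.54 Å (0.78), Si8-H8 measures 2.37 Å (0.05).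

From the point at 98% of that stretch the energy has 28.6 kcal/mol yet to fall to the minimum at the product end of the path. The calculation gives a -16.7 kcal/mol reaction energy between the minima at the two ends of the path, in electronic energy at B3LYP-D3(BJ)/def2-SVP in the gas phase.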